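`C/[N+:3]([O-:1])=[CH:4]/c1ccc(F)cc1.C/[CH:6]=[CH:7]/[N+](=O)[O-]`

Bonds to make: C4-C6 and O1-C7, reading the step off `C/[N+:3]([O-:1])=[CH:4]/c1ccc(F)cc1.C/[CH:6]=[CH:7]/[N+](=O)[O-]>>C[N:3]1[O:1][C@H:7]([N+](=O)[O-])[C@@H:6](C)[C@H:4]1c1ccc(F)cc1`. As drawn, from left to right, this step is a 1,3-dipolar cycloaddition of a nitrone to an alkene.

Left side, molecule one: the nitrone. N3 carries a methyl group, O1 and a double bond to C4, with a formal plus charge on N3 and a formal minus charge on O1. C4 holds one hydrogen and a phenyl ring with fluorine in the para position. As drawn, that ring and O1 share a side of the C4-N3 double bond, with the methyl group across from the ring.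

Left side, molecule two: a propene with a nitro group at its end. The double bond runs between C6 and C7. C6 holds a methyl group and one hydrogen; C7 holds the nitro group and one hydrogen. The methyl and nitro groups are drawn trans across C6-C7.

Gone on the product side: two double bonds. C4-N3 drops to a single bond, and C6-C7 drops to a single bond. The formal charges on N3 and O1 are gone too.

Right side: one molecule, a saturated ring of five atoms, running N3, O1, C7, C6, C4 and back to N3. O1 is now a ring oxygen joined to N3 and C7. C7 carries the nitro group, C6 the methyl group, and C4 the fluorophenyl ring. C4, C6 and C7 are stereocentres in the drawn product.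

By reaction energy is meant the difference between the separate, relaxed molecules of the two sides; the comparison is of electronic energies in the gas phase; the geometries come from B3LYP-D3(BJ)/def2-SVP and stay the same at both levels. This step's reaction energy reads -17.2 kcal/mol at B3LYP/def2-SVP and -27.2 kcal/mol at B3LYP-D3(BJ)/def2-SVP; that is a shift of -10.0 kcal/mol. Over 482 counted steps of this class, the median shift is -7.4 kcal/mol, with eight of ten between -9.0 kcal/mol and -6.1 kcal/mol; this step is not among those counted; it lies under that span. For a further step in this class, the estimate of the reaction energy at B3LYP-D3(BJ)/def2-SVP is the value at B3LYP/def2-SVP less 7.4 kcal/mol; 1.6 kcal/mol is the margin, as far as that span reaches from the median; that margin is on the change of level alone. For this step the rule yields -17.2 kcal/mol less 7.4 kcal/mol, that is -24.6 kcal/mol, against -27.2 kcal/mol at B3LYP-D3(BJ)/def2-SVP, a gap of 2.6 kcal/mol, outside the margin.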